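`c1cc([C@@H:2]2[C@@H:1]3[CH:7]=[CH:3][C@@H:6]([CH:4]=[CH:8]3)[CH2:5]2)co1>>[cH:3]1[cH:7][cH:1][cH:8][cH:4][cH:6]1.c1cc([CH:2]=[CH2:5])co1`

`c1coc([C@H:2]2[C@H:1]3[CH:7]=[CH:3][C@H:6]([CH:4]=[CH:8]3)[CH2:5]2)n1>>[cH:3]1[cH:7][cH:1][cH:8][cH:4][cH:6]1.c1coc([CH:2]=[CH2:5])n1`

One class holds both reactions shown: taken from left to right as drawn, either one is a retro-Diels-Alder loss of an alkene from a bicyclooctadiene to an arene.

The single change between the two structures is the group on C2: a 3-furyl group in the 3-furyl member, an oxazol-2-yl group in the oxazol-2-yl member. In each member the left-hand side is one molecule, a bicyclic framework with the bridgehead atoms C1 and C6 joined by three bridges: C7 and C3, C8 and C4, and C2 and C5. The right-hand side is two molecules: benzene, and an alkene that carries the group. For both members, C1-C2 and C6-C5 break, and C5-C2 rises to a double bond. The atoms C1, C7, C3, C6, C4 and C8 make up the benzene ring, so the double bonds C7-C3 and C4-C8 of the left-hand side and the single bonds C1-C7, C1-C8, C3-C6 and C6-C4 all become bonds of that ring. The group sits directly on C2, an atom whose bonds change, on both sides: on the left-hand side C2 is bonded to C1 and C5, and on the right-hand side it is the substituted carbon of the alkene, with C5 as the methylene end.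

Right-hand side less left-hand side, taken between the separate, relaxed molecules of the two sides: that is either member's reaction energy; neither kind of energy has structures of its own: structures and harmonic frequencies are those of B3LYP-D3(BJ)/def2-SVP; two reaction energies within 1.0 kcal/mol of each other are too close to call; otherwise the more negative one is named as the lower; the reaction energies compared come from the single level B3LYP-D3(BJ)/def2-SVP, for the gas phase; in the free energies the temperature is 298.15 K and each molecule is an ideal gas at 1 atm; two product molecules have more free motion than the one reactant had, and only the free energy counts that gain of entropy.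

In electronic energy the 3-furyl member shows a reaction energy of -9.1 kcal/mol, the oxazol-2-yl member one of -8.1 kcal/mol; with a difference of 1.0 kcal/mol no lower member is named.

For the reaction energy in free energy the calculation returns -24.9 kcal/mol for the 3-furyl member and -23.4 kcal/mol for the oxazol-2-yl member; the 3-furyl member's reaction energy is the lower of the two, by 1.5 kcal/mol.

Subtracting the 3-furyl member's reaction energy from the oxazol-2-yl member's gives the energy of a formal exchange: the oxazol-2-yl member's reaction forwards, the 3-furyl member's backwards.

The step from electronic energy to free energy changes the reaction energy of the 3-furyl member by -15.8 kcal/mol and that of the oxazol-2-yl member by -15.3 kcal/mol; that takes the difference from +1.0 kcal/mol to +1.5 kcal/mol: a change of 0.5 kcal/mol.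

For 74 counted pairs from 79 reactions of the class, one reaction energy shifts by 16.3 kcal/mol and a pair's difference by 0.2 kcal/mol (median sizes); in eight pairs out of ten the difference changes by 0.7 kcal/mol at most; a lower member is named in electronic energy in 34 pairs; in free energy that member stays lower in 32, gives way in none, and the call is too close in 2; this pair was itself counted for the class.

Looking ahead to the next pair of this class, the difference in electronic energy serves as the estimate in free energy, to within 0.7 kcal/mol eight times out of ten; of the 34 ranked pairs the ranking survives in 32; a difference changes by 0.2 kcal/mol in the median, a reaction energy on its own shifts by 16.3 kcal/mol: at least twice as much; the 0.7 kcal/mol reflects how the differences scatter, not how accurate the harmonic treatment is.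

Carried over unchanged, this pair's difference would be off by 0.5 kcal/mol, within the 0.7 kcal/mol allowed; no ranking can be given in electronic energy; in free energy the 3-furyl member is the lower.

How often such an estimate holds was counted on some computed cases of the class; for further cases it may hold less often.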